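Take two starting structures, `C/[CH:3]=[N+:4](/C)[O-:6]` and `CC(C)/[CH:9]=[CH:5]\C`, and four products can be drawn from them. In the first molecule, the nitrone, C3 is joined to N4 by a double bond and carries a methyl group. N4 carries a methyl group and a formal positive charge, and O6 is bonded to N4 and carries a formal negative charge. In the second molecule, the alkene, C9 and C5 are joined by a double bond, with the isopropyl group on C9 and the methyl group on C5.

The ends of the alkene differ, and that gives one split: the methyl-bearing carbon can end up bonded to oxygen or to carbon. Each of those choices then comes in two shapes, endo and exo, with the methyl group on the alkene as the reference. The four paths go by these names. The endo methyl-bearing carbon at oxygen path is `C/[CH:3]=[N+:4](/C)[O-:6].CC(C)/[CH:9]=[CH:5]\C>>CC(C)[C@H:9]1[C@H:3](C)[N:4](C)[O:6][C@H:5]1C`. The endo methyl-bearing carbon at carbon path is `C/[CH:3]=[N+:4](/C)[O-:6].CC(C)/[CH:9]=[CH:5]\C>>CC(C)[C@H:9]1[O:6][N:4](C)[C@H:3](C)[C@H:5]1C`. The exo methyl-bearing carbon at carbon path is `C/[CH:3]=[N+:4](/C)[O-:6].CC(C)/[CH:9]=[CH:5]\C>>CC(C)[C@H:9]1[O:6][N:4](C)[C@@H:3](C)[C@H:5]1C`. The exo methyl-bearing carbon at oxygen path is `C/[CH:3]=[N+:4](/C)[O-:6].CC(C)/[CH:9]=[CH:5]\C>>CC(C)[C@@H:9]1[C@H:3](C)[N:4](C)[O:6][C@@H:5]1C`.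

Each product has a ring of five atoms. On the two at-oxygen paths, C3-C9 forms and O6-C5 forms. On the two at-carbon paths, C3-C5 forms and O6-C9 forms. C3-N4 drops to a single bond. The alkene's carbon-carbon bond drops to a single bond as well.

Three things are open. How far have the two new bonds come at each transition state? How high is each barrier, and can one path be singled out? How do the four products compare in energy?

A note on the measures used next: charges are IAO charges and bond orders are Wiberg bond orders in the IAO basis, at B3LYP-D3(BJ)/def2-SVP. Start with the endo methyl-bearing carbon at oxygen path. Here C3-C9 has covered 41% of the way to its product bond order at the transition state of the endo methyl-bearing carbon at oxygen path, and O6-C5 has covered 37% of the way to its product bond order. The two alkene carbons carry a charge of -0.19 e on C9 and a charge of -0.06 e on C5.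

Now the energy. The setting, unless another is named: electronic energy, ωB97M-V/def2-TZVP//B3LYP-D3(BJ)/def2-SVP, the gas phase, with a barrier measured from the separated molecules. This path has a barrier on the endo methyl-bearing carbon at oxygen path of 18.2 kcal/mol in electronic energy above the separated molecules at ωB97M-V/def2-TZVP//B3LYP-D3(BJ)/def2-SVP in the gas phase.

Swap the ends of the alkene and keep the shape, and the endo methyl-bearing carbon at carbon path comes up. Here C3-C5 has covered 42% of the way to its product bond order at the transition state of the endo methyl-bearing carbon at carbon path, and O6-C9 has covered 35% of the way to its product bond order. The two alkene carbons carry a charge of -0.17 e on C5 and a charge of -0.08 e on C9. The calculation assigns it a barrier on the endo methyl-bearing carbon at carbon path of 17.8 kcal/mol in electronic energy above the separated molecules at ωB97M-V/def2-TZVP//B3LYP-D3(BJ)/def2-SVP in the gas phase.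

Change the shape to exo on that same pairing of atoms. Here C3-C5 has covered 42% of the way to its product bond order at the transition state of the exo methyl-bearing carbon at carbon path, and O6-C9 has covered 36% of the way to its product bond order. The alkene carbons carry a charge of -0.18 e on C5 and a charge of -0.07 e on C9. This path shows a barrier on the exo methyl-bearing carbon at carbon path of 16.7 kcal/mol in electronic energy above the separated molecules at ωB97M-V/def2-TZVP//B3LYP-D3(BJ)/def2-SVP in the gas phase.

The fourth path pairs the exo shape with the methyl-bearing carbon at oxygen. Here C3-C9 has covered 41% of the way to its product bond order at the transition state of the exo methyl-bearing carbon at oxygen path, and O6-C5 has covered 38% of the way to its product bond order. Put side by side, at the transition state of the exo methyl-bearing carbon at oxygen path, C3-C9 and O6-C5 are about equally far along. The alkene carbons on this path carry a charge of -0.19 e on C9 at the transition state of the exo methyl-bearing carbon at oxygen path and a charge of -0.06 e on C5. It comes to a barrier on the exo methyl-bearing carbon at oxygen path of 16.9 kcal/mol in electronic energy above the separated molecules at ωB97M-V/def2-TZVP//B3LYP-D3(BJ)/def2-SVP in the gas phase.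

How far along are the transition states as a group? The transition state is early in all four paths.

Now the barriers side by side. The four span a range of 1.5 kcal/mol between the lowest and the highest value of the barrier in electronic energy above the separated molecules at ωB97M-V/def2-TZVP//B3LYP-D3(BJ)/def2-SVP in the gas phase in the series. Taking the two exo paths, the barrier in electronic energy above the separated molecules at ωB97M-V/def2-TZVP//B3LYP-D3(BJ)/def2-SVP in the gas phase of the exo methyl-bearing carbon at carbon path and that of the exo methyl-bearing carbon at oxygen path lie 0.2 kcal/mol apart, which counts as about the same. The exo methyl-bearing carbon at carbon path and the exo methyl-bearing carbon at oxygen path lie too close to name a winner.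

Keep the methyl-bearing carbon at carbon and change the shape: from the endo methyl-bearing carbon at carbon path to the exo methyl-bearing carbon at carbon path the barrier in electronic energy above the separated molecules at ωB97M-V/def2-TZVP//B3LYP-D3(BJ)/def2-SVP in the gas phase goes down by 1.1 kcal/mol, from 17.8 kcal/mol to 16.7 kcal/mol. Between the two endo paths, the barrier in electronic energy above the separated molecules at ωB97M-V/def2-TZVP//B3LYP-D3(BJ)/def2-SVP in the gas phase on the endo methyl-bearing carbon at carbon path, 17.8 kcal/mol, and that on the endo methyl-bearing carbon at oxygen path, 18.2 kcal/mol, are about the same. Across one exo and one endo path that differ in both respects, the barrier in electronic energy above the separated molecules at ωB97M-V/def2-TZVP//B3LYP-D3(BJ)/def2-SVP in the gas phase on the exo methyl-bearing carbon at oxygen path, 16.9 kcal/mol, and that on the endo methyl-bearing carbon at carbon path, 17.8 kcal/mol, are about the same.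

The products remain. In rising order of the reaction energy in electronic energy between the separate, relaxed molecules of the two sides at ωB97M-V/def2-TZVP//B3LYP-D3(BJ)/def2-SVP in the gas phase: the endo methyl-bearing carbon at carbon path, -33.8 kcal/mol; the exo methyl-bearing carbon at carbon path, -32.6 kcal/mol; the exo methyl-bearing carbon at oxygen path, -30.2 kcal/mol, and the endo methyl-bearing carbon at oxygen path, -30.0 kcal/mol, about the same.

One last pair of numbers comes from the method behind the geometries. The exo methyl-bearing carbon at carbon path also has a barrier on the exo methyl-bearing carbon at carbon path of 11.1 kcal/mol in electronic energy above the separated molecules at B3LYP-D3(BJ)/def2-SVP in the gas phase. Beside it stands a barrier on the exo methyl-bearing carbon at oxygen path of 11.6 kcal/mol in electronic energy above the separated molecules at B3LYP-D3(BJ)/def2-SVP in the gas phase.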